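`C[C:5]#[N+:9][S-:1].FC(F)(F)[C:2]#[CH:8]`

Bonds to track: C5-C2, S1-C8, C5-N9 and C2-C8, all in `C[C:5]#[N+:9][S-:1].FC(F)(F)[C:2]#[CH:8]>>C[c:5]1[n:9][s:1][cH:8][c:2]1C(F)(F)F`. The step drawn here, read from left to right, is a 1,3-dipolar cycloaddition of a nitrile sulfide to an alkyne. Left side, dipole: `C[C:5]#[N+:9][S-:1]` has a methyl group on C5, a triple bond from C5 to N9, and a terminal sulfur, S1, bonded to N9. As drawn, N9 carries the formal positive charge and S1 the formal negative one. Its partner is `[CH:8]#[C:2]C(F)(F)F`, trifluoropropyne, with a triple bond between C2 and C8. C2 bears the trifluoromethyl group and C8 bears a hydrogen. Right side: one molecule, `C[c:5]1[n:9][s:1][cH:8][c:2]1C(F)(F)F`, an isothiazole with a five-membered ring and no formal charges. Now the changes. C5-C2 forms, which joins the carbon with the methyl group to the carbon with the trifluoromethyl group. S1-C8 forms, which joins the sulfur end to the carbon with the hydrogen. No atom leaves its partner, so no bond is gone outright. Write the ring with localised bonds: C5-N9 and C2-C8 are double there, and each is triple on the left side. By reaction energy is meant the difference between the separate, relaxed molecules of the two sides; only the level of the energy changes: the geometries are those of B3LYP-D3(BJ)/def2-SVP; the energies are electronic, in the gas phase. The reaction energy of this step is -80.8 kcal/mol at B3LYP/def2-SVP, -87.7 kcal/mol at B3LYP-D3(BJ)/def2-SVP: a shift of -6.9 kcal/mol. In this class, with 396 steps counted, the shift has its median at -8.8 kcal/mol; -10.6 kcal/mol to -7.0 kcal/mol holds eight of ten; among those counted, this step lies over that span. For a further step in this class, take 8.8 kcal/mol off its reaction energy at B3LYP/def2-SVP to estimate the one at B3LYP-D3(BJ)/def2-SVP; the margin is 1.8 kcal/mol, as far as that span reaches from the median; such a margin covers the move from one level to the other and says nothing of the error left at the second. For this step the rule yields -80.8 kcal/mol less 8.8 kcal/mol, that is -89.6 kcal/mol; the calculation at B3LYP-D3(BJ)/def2-SVP has -87.7 kcal/mol; the difference, 1.9 kcal/mol, is outside the margin.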